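`C[C:3]1(C)[CH2:2][N:6](c2cccc(F)c2)[C:9]1=O`

Two bonds have to break in this step, C3-C9 and C2-N6, as the drawing shows: `C[C:3]1(C)[CH2:2][N:6](c2cccc(F)c2)[C:9]1=O>>C[C:3](C)=[CH2:2].O=[C:9]=[N:6]c1cccc(F)c1`. The step drawn here, read from left to right, is a [2+2] cycloreversion of a beta-lactam to an alkene and an isocyanate. Read the reactant `C[C:3]1(C)[CH2:2][N:6](c2cccc(F)c2)[C:9]1=O` around its ring. The ring has four atoms: C3, C2, N6 and C9. C3 is a quaternary carbon with two methyl groups, C2 is the methylene next to it, N6 is the ring nitrogen and carries an aryl ring with one fluorine, and C9 is the carbonyl carbon, bonded to both N6 and C3. The aryl ring is drawn alike on both sides of the arrow.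

Cut C3-C9 and C2-N6 and the ring comes apart into two molecules. One of them keeps C3 and C2: C3-C2 rises to a double bond, and the alkene `[CH2:2]=[C:3](C)C` leaves with the two methyl groups still on C3. The other keeps N6 and C9: N6-C9 rises to a double bond, and the isocyanate `O=[C:9]=[N:6]c1cccc(F)c1` carries the aryl ring on N6. The drawing shows which bonds go. It leaves open how they go and what that costs.

Now to the calculation. Here the level is B3LYP-D3(BJ)/def2-SVP in the gas phase, energies are told in electronic energy and a barrier is measured from the minimum at the reactant end of the path, save where something else is named. The bond orders are of Wiberg's kind, in the IAO basis.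

On the path, the pair to watch is C2-N6 and C3-C9, and once 25% of the stretch of the path in which the bonds change lies behind, the electronic energy at B3LYP-D3(BJ)/def2-SVP in the gas phase has come to 39.6 kcal/mol above the minimum at the reactant end of the path; C3-C9 measures 1.56 Å (bond order 0.86), C2-N6 measures 1.94 Å (0.75). Do these two ring bonds go together or one after the other? Along the path C2-N6 changes before C3-C9. For each bond on its own, C2-N6 is half changed at 49% of the stretch of the path in which the bonds change, and C3-C9 is half changed at 65% of that stretch. The path has a single stage.

Where along this stretch does the transition state lie? The transition state is reached at 66% of the stretch of the path in which the bonds change. Which of the two ring bonds is further along at that point? C2-N6 is further along than C3-C9 at the transition state. How far have the breaking bonds come there? At the transition state the two breaking bonds stand, on average, at 65% of their change in bond order; under 40% counts as early and over 60% as late, so it is late; the per cent of the stretch measures something else, the place on the way. How high is that point? The climb comes out as a barrier of 57.6 kcal/mol in electronic energy above the minimum at the reactant end of the path at B3LYP-D3(BJ)/def2-SVP in the gas phase. Beside it stands a barrier of 60.4 kcal/mol in electronic energy above the minimum at the reactant end of the path at ωB97M-V/def2-TZVP//B3LYP-D3(BJ)/def2-SVP in the gas phase.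

On the other side of the transition state, look again at C3-C9 and C2-N6: once 99% of the stretch of the path in which the bonds change lies behind, the electronic energy at B3LYP-D3(BJ)/def2-SVP in the gas phase has come to 44.3 kcal/mol above the minimum at the reactant end of the path; C3-C9 measures 2.30 Å (bond order 0.09), C2-N6 measures 2.43 Å (0.01). The path goes on beyond the point at 99% of that stretch: the energy there is still 30.6 kcal/mol above the minimum at the product end of the path. The step carries a reaction energy of 13.7 kcal/mol in electronic energy between the minima at the two ends of the path at B3LYP-D3(BJ)/def2-SVP in the gas phase.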